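`c1csc([C:2]#[N+:3][O-:4])c1.C[C:1](C(F)(F)F)=[O:8]`

Five atoms make up the ring in which the bonds change, C2, N3, O4, C1 and O8, and their labels stand in the reaction as drawn: `c1csc([C:2]#[N+:3][O-:4])c1.C[C:1](C(F)(F)F)=[O:8]>>C[C@:1]1(C(F)(F)F)[O:4][N:3]=[C:2](c2cccs2)[O:8]1`. As drawn, from left to right, this step is a 1,3-dipolar cycloaddition of a nitrile oxide to a carbonyl group. In the drawing, C2 carries the thiophene ring and is bound to N3, which is bound to O4. C1 carries a methyl group and the trifluoromethyl group and is bound to O8. The new bond C2-O8 forms, the new bond O4-C1 forms, C2-N3 drops from a triple to a double bond, and O8-C1 drops to a single bond. In the product, both oxygens stand in the ring, with N3 between O4 and C2.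

What has to be known before anyone speaks of the barrier of this step? A barrier is a difference between two energies, and a careful reader asks which energy is meant and where the count begins. How high is the saddle point in the barest terms? How far does that figure move as each further term enters?

The convention has to be named at the outset: energies are given in electronic energy at ωB97M-V/def2-TZVP//B3LYP-D3(BJ)/def2-SVP in the gas phase and a barrier is counted from the separated molecules, unless something else is named. In those terms, the two molecules face a barrier of 7.7 kcal/mol at ωB97M-V/def2-TZVP//B3LYP-D3(BJ)/def2-SVP in the gas phase, in electronic energy, above the separated molecules.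

Where does the first further term put that figure? The calculation arrives at a barrier of 8.5 kcal/mol at ωB97M-V/def2-TZVP//B3LYP-D3(BJ)/def2-SVP in the gas phase, in electronic energy with zero-point energy, above the separated molecules.

Is enthalpy a different matter? The enthalpy of activation is the difference in enthalpy between the transition state and the separated reactants. For this step, the computed value is a barrier of 7.9 kcal/mol at ωB97M-V/def2-TZVP//B3LYP-D3(BJ)/def2-SVP in the gas phase, in enthalpy, above the separated molecules.

What, then, of free energy? The same saddle point now comes out at a barrier of 21.6 kcal/mol at ωB97M-V/def2-TZVP//B3LYP-D3(BJ)/def2-SVP in the gas phase, in free energy (harmonic, 1 atm), above the separated molecules. Seen as a shift, the barrier, counted from the separated molecules, rises by 13.9 kcal/mol when free energy (harmonic, 1 atm) takes the place of electronic energy at B3LYP-D3(BJ)/def2-SVP in the gas phase.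

Can the low modes be trusted in the harmonic form? A separate treatment of them brings a barrier of 22.6 kcal/mol at ωB97M-V/def2-TZVP//B3LYP-D3(BJ)/def2-SVP in the gas phase, in free energy (low modes after Grimme, 1 atm), above the separated molecules.

One choice is still open, the standard state. In the harmonic treatment, its change brings a barrier of 19.7 kcal/mol at ωB97M-V/def2-TZVP//B3LYP-D3(BJ)/def2-SVP in the gas phase, in free energy (harmonic, 1 M), above the separated molecules. With the treated low modes, the same change brings a barrier of 20.7 kcal/mol at ωB97M-V/def2-TZVP//B3LYP-D3(BJ)/def2-SVP in the gas phase, in free energy (low modes after Grimme, 1 M), above the separated molecules.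

Where does the step lead once the ring has closed? The step has a -36.6 kcal/mol reaction energy at ωB97M-V/def2-TZVP//B3LYP-D3(BJ)/def2-SVP in the gas phase, in electronic energy, between the minima at the two ends of the path. The path shows a -26.3 kcal/mol reaction energy at B3LYP-D3(BJ)/def2-SVP in the gas phase, in electronic energy, between the minima at the two ends of the path.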